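The step reads: `[Pd+:5](<-[P:6](C)(C)C)([c:3]1sc2c(c1-c1ccc(O)cc1)c(c(c(=O)[nH]2)C#N)O)<-[OH:2][B-:4](O)([c:1]1ccc(F)cc1)O>>[Pd:5]([c:3]1c(-c2ccc(cc2)O)c2c(O)c(c([nH]c2s1)=O)C#N)(<-[P:6](C)(C)C)([c:1]1ccc(cc1)F)<-[OH:2][B:4](O)O` Behind the geometries and energies stands OrbMol v2, which is a neural network potential. Begin at the fluorine, which sits on a six-membered aromatic ring, para to C1. C1 is bonded to B4, and B4 also carries two hydroxy groups and O2. O2 is the oxygen that gives both electrons to Pd5, the metal at the centre of the drawing. Pd5 also holds P6 and C3. The phosphine is trimethylphosphine, bound through P6. C3 lies in a five-membered ring and is bonded to its sulfur atom. The carbon beside C3 carries a para-hydroxyphenyl group. This five-membered ring is fused to a six-membered ring containing a nitrogen with its hydrogen, a carbonyl group, a nitrile group and a hydroxy group. The fluorinated ring is the group that moves. The drawing shows a transmetalation from boron to palladium. The bond Pd5-C1 is completed, and C1-B4 is lost.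

Is C1 attached to boron alone in the start? The drawing leaves it out, but C1 bridges B4 and Pd5 from the start. How are the groups placed round the metal during the transfer? Around Pd5, C1 faces P6 and O2 faces C3 at the top of the barrier. How far has the transfer gone at the top of the barrier? At the top of the barrier Pd5-C1 reads 2.15 Å; it is 2.33 Å in the starting form and 2.04 Å in the final form. In the starting form C1-B4 is 1.66 Å, at the top of the barrier 1.99 Å. What happens at boron as C1 departs? The sum of the three oxygen-boron-oxygen angles at B4 moves from 329° through 342° at the top of the barrier to 360°. The potential was trained to match ωB97M-V with def2-TZVPD. How do the bonds and angles at the metal respond? The angle C1-Pd5-O2 passes from 70° through 79° at the top of the barrier to 89°. Pd5-O2 goes from 2.10 Å in the starting form to 2.12 Å at the top of the barrier. Pd5-C3 runs from 1.98 Å in the starting form to 1.98 Å at the top of the barrier and to 1.97 Å in the final form.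

What does the energy profile look like? Numbers mean gas-phase electronic energy, counted from the first minimum. This step carries a barrier of 10.9 kcal/mol. The path started from one starting conformer. Counted from the start, the final form is 5.9 kcal/mol lower. The final form faces a return barrier of 16.8 kcal/mol. No further arrangement of the groups round palladium was computed.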